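`CC[C@@H:3](C(C)C)[C:8](=O)[N:6]=[N+:5]=[N-:9]>>CC[C@@H:3](C(C)C)[N:6]=[C:8]=O.[N:5]#[N:9]`

`CC[C@H:3](COC)[C:8](=O)[N:6]=[N+:5]=[N-:9]>>CC[C@H:3](COC)[N:6]=[C:8]=O.[N:5]#[N:9]`

Read from left to right, both reactions drawn here are of one class: each is a Curtius rearrangement.

The single change between the two structures is the group on C3: an isopropyl group in the isopropyl member, a methoxymethyl group in the methoxymethyl member. This group is bonded directly to C3, an atom that both gains and loses a bond in the reaction. The two reactants are otherwise alike. Each is an acyl azide in which C3 carries an ethyl group, a hydrogen and the varied group, and its fourth bond runs to the carbonyl carbon C8. C8 is joined in turn to the azide chain of N6, N5 and N9. In both reactions one drawn bond forms and two break: C3-N6 forms, C3-C8 breaks and N6-N5 breaks. C8-N6 rises to a double bond, N5-N9 rises to a triple bond, and C8 keeps its oxygen. The organic product of each member is an isocyanate, in which C3 carries the same three substituents as in the reactant and is now bonded to N6 of the chain through which N6 connects to C8 and its oxygen. N5 and N9 leave as dinitrogen, the other product of both reactions.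

The numbers compared are electronic energies in the gas phase; the zero of both barriers is the reactant at its lowest located minimum; both levels use one set of geometries, optimised at B3LYP-D3(BJ)/def2-SVP; no lower barrier is named where the two lie within 1.0 kcal/mol. The barriers at M06-2X/def2-TZVP are 29.1 kcal/mol for the isopropyl member and 31.1 kcal/mol for the methoxymethyl member: the two lie 2.0 kcal/mol apart, and the isopropyl member has the lower barrier. For the isopropyl member the barrier at ωB97M-V/def2-TZVP is 25.5 kcal/mol, for the methoxymethyl member it is 27.5 kcal/mol; the gap is 2.0 kcal/mol, and the lower barrier is the isopropyl member's. With the change of level the isopropyl member's barrier moves by -3.6 kcal/mol and the methoxymethyl member's by -3.6 kcal/mol; the gap, the methoxymethyl member's barrier less the isopropyl member's, stays at +2.0 kcal/mol: unchanged to the tenth. Among 238 counted pairs that 183 reactions of the class form, the median size of a barrier's move is 3.9 kcal/mol, that of a gap's move 0.1 kcal/mol; 0.4 kcal/mol or less is the move of eight gaps in ten; the order that is called at M06-2X/def2-TZVP, in 87 pairs, stands at ωB97M-V/def2-TZVP in 78, is turned round in none and is too close to call in 9; this pair is one of those counted. Should a further pair of this class come up, carry the gap over from M06-2X/def2-TZVP to ωB97M-V/def2-TZVP unchanged and allow 0.4 kcal/mol, which covers eight cases of ten; a barrier by itself moves by 3.9 kcal/mol in the median, at least twice as far as a gap (0.1 kcal/mol); these numbers leave aside how near either level comes to the truth. This pair's own move of the gap, 0.0 kcal/mol, lies within the 0.4 kcal/mol that covers eight cases of ten; and the order stands: the lower barrier is the isopropyl member's at M06-2X/def2-TZVP and at ωB97M-V/def2-TZVP.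

How often such an estimate holds was counted on some computed cases of the class; for further cases it may hold less often.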